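Which bonds have to be made and broken in the step `C=C/[CH:9]=[N+:1](/C)[CH2-:4].COC[C:7]#[CH:5]>>C=C[C@@H:9]1[N:1](C)[CH2:4][C:7](COC)=[CH:5]1`, and what separates its two sides?

The step drawn here, read from left to right, is a 1,3-dipolar cycloaddition of an azomethine ylide to an alkyne.

C9-C5 and C4-C7 are the two bonds to be made, each a new carbon-carbon bond. No connection between atoms is broken outright; what goes is multiple-bond character, as C9-N1 drops to a single bond and C5-C7 drops to a double bond. The left side holds two molecules. The ylide carries a formal positive charge on N1 and a formal negative charge on C4, its methylene end. A vinyl group stands on C9, and a methyl group stands on N1. The alkyne is a terminal one: C5 carries a hydrogen, and C7 carries the methoxymethyl group. The pairing of the new bonds is fixed by the drawing: the vinyl-bearing carbon joins the hydrogen-bearing alkyne carbon, and the methylene end joins the alkyne carbon with the methoxymethyl group. The right side holds a single neutral molecule, with a ring of five atoms made up of C9, N1, C4, C7 and C5. The formal charges of the ylide are gone from N1 and C4. C9 is now a stereocentre, drawn in one configuration.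

Geometries, harmonic frequencies and energies are all computed at B3LYP-D3(BJ)/def2-SVP in the gas phase; in this class two molecules become one; each reaction energy is the difference between the separate, relaxed molecules of the two sides: what the product side has, less what the reactant side has. For this step the calculation gives a reaction energy of -78.4 kcal/mol in electronic energy and of -73.6 kcal/mol with zero-point energy: its correction is +4.8 kcal/mol. Zero-point energy is what vibrations hold even at absolute zero; two molecules end as one, so free motion has turned into further vibrations, and the product side holds more zero-point energy. Taking every class together, over 22,029 computed steps in which two molecules become one, none larger than 28 non-hydrogen atoms, the correction has a median of +4.5 kcal/mol, and four in five lie between +3.4 kcal/mol and +5.6 kcal/mol; for a similar step of a class not counted here: add 4.5 kcal/mol to its electronic reaction energy; margin 1.1 kcal/mol. That count is mostly of cycloadditions, though, and a whole class of any kind can lie outside its margin. Narrowed to this class (482 counted steps) the median correction is +4.8 kcal/mol and four in five fall between +4.2 kcal/mol and +5.8 kcal/mol; the step told here stands inside that range. Knowing the class sharpens the estimate: add 4.8 kcal/mol to the electronic reaction energy of a further step to reach the one with zero-point energy, margin 1.0 kcal/mol (how far that range reaches from its median); it is the correction's spread that the margin measures: how accurate the reaction energy is at this level is another matter. On this step, by the count of molecules alone, -78.4 kcal/mol plus 4.5 kcal/mol gives -73.9 kcal/mol, 0.3 kcal/mol from the computed -73.6 kcal/mol: inside the count's margin of 1.1 kcal/mol. With the class's median, -78.4 kcal/mol plus 4.8 kcal/mol, the estimate for this step, -73.6 kcal/mol, meets the computed value to the tenth; of the two the class's rule lands nearer.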